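The structure under discussion is `c1c(ccc(c1)C)N([CH2:1][C:6](=[O:3])[NH:5][c:4]1c(ccc[cH:7]1)-c1ccccc1)S(=O)(c1ccc(OC)cc1)=O`. The walk begins at the methoxy group, which sits on a benzene ring whose opposite carbon carries the sulfonyl group. Sulfur joins a nitrogen that also bears a benzene ring with a methyl group opposite the point of attachment, and this nitrogen leads through the methylene carbon C1 to the carbonyl carbon C6, which holds O3. What happens here is a turn about the bond from carbon to nitrogen in an N-aryl amide. The moving part is C6-N5, where N5 carries H5 and the aromatic carbon C4; in its benzene ring, C4 is flanked by C7 and by a ring carbon bearing a phenyl group. OrbMol v2 (a neural network potential) gave both energies and geometries. The drawing leaves several matters open. Which atom holds the side of O3 at each stage? How do the groups on N5 sit at the top? What becomes of the bonds around C6, and of the geometry at N5? Do neighbouring bonds join the turn? How much energy does the passage cost, and where does the finish lie against the start?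

The side of O3 is held by C4 at the outset and by H5 at the finish. The dihedral angle O3-C6-N5-H5 is about -165° at the outset, 65° at the top and about 5° at the finish. The dihedral angle O3-C6-N5-C4 passes from about -10° at the outset to -60° at the top and to about -175° at the finish. At the top both groups on N5 lean toward O3, one on each face of the carbonyl plane. At the top C6-N5 stands at 1.44 Å; it is 1.36 Å at the outset and 1.36 Å at the finish. The angle sum at N5 goes from 354° at the outset to about 335° at the top and to 360° at the finish. C1-C6 turns as well on the way, and a turn about N5-C4 comes with the motion. The departure from flat about N5-C4 reads about 50° at the top, against about 85° at the outset and about 60° at the finish. At the top C6-O3 stands at 1.20 Å; it is 1.22 Å at the outset and 1.22 Å at the finish. The potential imitates ωB97M-V/def2-TZVPD. C6-C1 is 1.52 Å at the outset, 1.51 Å at the top and 1.52 Å at the finish. Barriers start from the starting minimum, as gas-phase electronic energy. The passage from the outset to the top costs a 13.2 kcal/mol barrier. The path was followed from one starting conformer. Counted from the start, the final form is 1.5 kcal/mol higher, and the energy profile gives 11.7 kcal/mol for the reverse step. Just one of the two paths over the top was calculated.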